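The starting material is a formate ester: a cyclopentane ring carries a methylene group, and that methylene is bound to the ester oxygen of the formyl group. The products as drawn are formic acid and methylenecyclopentane.

`C1CC[CH:2]([CH2:8][O:4][CH:9]=[O:1])C1>>[OH:1][CH:9]=[O:4].C1CC[C:2](=[CH2:8])C1`

H2-O1 forms, while H2-C2 and C8-O4 break. The reacting atoms form a ring of six at the transition state. In the calculation, at the product end of the path the product molecules lie side by side in one complex.

In e, and in the order reactant end of the path, transition state, product end, the named atoms bear these IAO charges, at B3LYP-D3(BJ)/def2-SVP: H2 0.13, 0.28, 0.35; C2 -0.10, -0.17, 0.04; C8 -0.04, -0.04, -0.35; O4 -0.34, -0.46, -0.45; C9 0.40, 0.41, 0.41; O1 -0.44, -0.47, -0.46.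

O4 is the ester oxygen, bound to the methylene carbon C8 on one side and to the formyl carbon C9 on the other; the largest shift toward negative charge among the named atoms on the way to the transition state is O4's: 0.12 e. H2 is the hydrogen on the ring carbon C2, the carbon that bears the side chain, and on the way to the transition state H2 has become more positive by 0.15 e: the largest such shift among the named atoms. The larger part of the shift in charge on the named atoms takes place after the transition state.

Bond by bond, the Wiberg order (IAO basis, at B3LYP-D3(BJ)/def2-SVP) at the reactant end of the path, the transition state, the product end: H2-O1 0.00, 0.33, 0.78; H2-C2 0.93, 0.47, 0.03; C8-O4 0.91, 0.36, 0.01; C2-C8 1.00, 1.35, 1.88; O4-C9 1.12, 1.49, 1.81; C9-O1 1.82, 1.46, 1.15.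

C8-O4 ties the side chain to the formate group, and H2-O1 joins the ring hydrogen to the carbonyl oxygen; among the bonds that form or break the one furthest along at the transition state is C8-O4, which breaks, at 61% of its change in bond order; the one least far along is H2-O1, which forms, at 43%. Added up over the changing bonds that end at one atom, the Wiberg orders at the reactant end of the path, at the transition state and at the product end come to: O4 (C8-O4 and O4-C9): 2.03, 1.85, 1.82, at the transition state neither lowest nor highest by as much as 0.10; H2 (H2-O1 and H2-C2): 0.93, 0.80, 0.81, at the transition state neither lowest nor highest by as much as 0.10.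

For this loss of formic acid from the ester the computed result is a 53.4 kcal/mol barrier in electronic energy above the reactant at its lowest located minimum at ωB97M-V/def2-TZVP//B3LYP-D3(BJ)/def2-SVP in the gas phase.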